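`[OH:2][C@@H:1]1[C@H:8]([OH:10])[C@H:4]([O:3][CH2:7][C@H:5]1[NH2:6])[CH2:9]n1c2c(nc1)c(ncn2)N`

The groups beside the moving ring are C9 on C4, a methylene carrying the adenine unit through a ring nitrogen; the hydroxyl O10 on C8; the hydroxyl O2 on C1; and the amino group N6 on C5. C7 carries hydrogens alone, and O3 joins C4 to C7 to close the ring. The molecule is `[OH:2][C@@H:1]1[C@H:8]([OH:10])[C@H:4]([O:3][CH2:7][C@H:5]1[NH2:6])[CH2:9]n1c2c(nc1)c(ncn2)N`. The source of coordinates and energies is OrbMol v2, which is a neural network potential. The atoms that fold are C4, C8, C1, C5, C7 and O3, and the adenine unit lies outside them. What happens here is a tetrahydropyran ring moving out of its chair. The drawing fixes the side of the ring each group takes, yet it leaves questions open. Which chair does the ring hold at the start, and where does each group stand? Which shape does the ring reach at the end of the step? How much energy does the step cost? The potential was fitted to ωB97M-V in def2-TZVPD. The chair is the one in which C9 on C4 is axial, O10 on C8 is axial, O2 on C1 is equatorial and N6 on C5 is equatorial. A chair with an axial group need not be the lower of the ring's two chairs. The ring starts as a chair and finishes as a twist-boat. At the top of the barrier the total pucker of the ring comes to 0.55 Å; it is 0.51 Å in the chair and 0.75 Å in the twist-boat. The zero is the starting minimum, in gas-phase electronic energy. The ring crosses a 3.1 kcal/mol barrier. The path started from one starting conformer. The end lies 1.7 kcal/mol below the start, and this step carries a return barrier of 4.8 kcal/mol. The step ends short of the inverted chair, which was not computed.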